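`C[C:5]([CH:2]=[CH2:6])=[CH2:1].N#C[C:4]#[C:9]C#N>>C[C:5]1=[CH:2][CH2:6][C:4](C#N)=[C:9](C#N)[CH2:1]1`

`CC(C)(C)[C:5]([CH:2]=[CH2:6])=[CH2:1].N#C[C:4]#[C:9]C#N>>CC(C)(C)[C:5]1=[CH:2][CH2:6][C:4](C#N)=[C:9](C#N)[CH2:1]1`

As drawn, from left to right, either reaction is a Diels-Alder reaction with an alkyne as the dienophile.

The methyl member and the tert-butyl member differ at C5 alone, which bears a methyl group in the one and a tert-butyl group in the other. In both, the diene is a chain of four carbons, C1, C5, C2 and C6, with double bonds C5-C1 and C6-C2 joined through C2-C5. The partner is the same molecule in both: an alkyne with C4 and C9 as its triply bonded carbons, each of them carrying a cyano group. Two new carbon-carbon bonds form, C6-C4 and C1-C9, and no bond is drawn as breaking. C2-C5 rises to a double bond, C6-C2 and C5-C1 each drop to a single bond, and C4-C9 drops from triple to double. The varied group sits on an inner carbon of the diene. C5 is an atom of neither new bond; it is directly bonded to C1, which gains one. Each product is a six-membered carbon ring, in the order C5, C2, C6, C4, C9, C1, with double bonds at C2-C5 and C4-C9, methylene carbons at C6 and C1, a cyano group on each of C4 and C9, and the methyl or tert-butyl group on C5.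

No lower barrier is named where the two lie within 1.0 kcal/mol; both members' barriers are counted from the separated molecules; the numbers compared are barriers at B3LYP-D3(BJ)/def2-SVP in the gas phase; both kinds of energy are computed on one set of geometries, optimised at B3LYP-D3(BJ)/def2-SVP, with the harmonic frequencies from there; 298.15 K and 1 atm, ideal gas, are the conditions of the free energies; two freely moving molecules have become one body at the saddle point, which trades translation and rotation for vibration, and the free energy counts this trade where the electronic energy does not.

In electronic energy, the methyl member has a barrier of 10.8 kcal/mol and the tert-butyl member one of 6.3 kcal/mol, a gap of 4.5 kcal/mol with the tert-butyl member as the lower.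

For the methyl member the barrier in free energy is 21.8 kcal/mol, for the tert-butyl member it is 18.4 kcal/mol: the tert-butyl member has the lower barrier, by 3.4 kcal/mol.

The barriers move by +11.0 kcal/mol for the methyl member and by +12.1 kcal/mol for the tert-butyl member between electronic energy and free energy; the gap, the tert-butyl member's barrier less the methyl member's, goes from -4.5 kcal/mol to -3.4 kcal/mol: a move of 1.1 kcal/mol.

For the 97 pairs counted in this class, which 133 reactions make up, a barrier's move has a median size of 12.4 kcal/mol, a gap's move one of 0.3 kcal/mol, and eight of ten gaps move by no more than 0.7 kcal/mol; the order that is called in electronic energy, in 62 pairs, stands in free energy in 57, is turned round in none and is too close to call in 5; this pair is among those counted.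

Where a further pair of the class comes in, what the gap is in electronic energy serves as the estimate in free energy, and eight of ten stay within 0.7 kcal/mol of that; against a gap's 0.3 kcal/mol, a barrier's own median move is 12.4 kcal/mol: twice as much or more; how true the harmonic treatment is lies outside these numbers.

With 1.1 kcal/mol, the move of this pair's gap lies beyond the allowance of 0.7 kcal/mol; the order of the two holds, with the tert-butyl member the lower in electronic energy as in free energy.

How often such an estimate holds was counted on some computed cases of the class; for further cases it may hold less often.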